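Student: In `N#C[C:8]#[N+:2][O-:6].CN(C)/[CH:9]=[CH:3]/C#N>>CN(C)[C@H:9]1[O:6][N:2]=[C:8](C#N)[C@@H:3]1C#N`, which new bond has come furthest at the transition state, the one from the nitrile oxide carbon to the alkene carbon that bears the cyano group, or the one from the oxide oxygen to the alkene carbon that bears the dimethylamino group?

Tutor: A nitrile oxide with a cyano group on its carbon meets that alkene. Two bonds form, C8-C3 and O6-C9. By name, partner A is `N#C[C:8]#[N+:2][O-:6]`, which bears N2, O6 and C8, and partner B is `CN(C)/[CH:9]=[CH:3]/C#N`, which bears C3 and C9. Where the path starts, the reactant end of the path is one complex in which the two partners lie side by side.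

In the order reactant end of the path, transition state, product end, the bonds that change have these Wiberg orders (IAO basis, at B3LYP-D3(BJ)/def2-SVP): C8-C3 0.00, 0.30, 0.95; O6-C9 0.01, 0.11, 0.82; C8-N2 2.21, 1.97, 1.73; C3-C9 1.59, 1.38, 0.95; N2-O6 1.50, 1.43, 1.12.

C8 is the carbon of the nitrile oxide, C3 the alkene carbon next to the cyano group, and C9 the alkene carbon next to the dimethylamino group; of the bonds that form or break, C8-C3, which forms, has come furthest at the transition state, 31% of its change in bond order, and O6-C9, which forms, least, 13%. A synchronicity of 1 would mean that the bonds that form or break (C8-C3 and O6-C9) have all gone through the same share of their change in bond order at the transition state; it is 0.60, and the bonds that only change their order are not counted in it.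

Atom by atom, the IAO charge, at B3LYP-D3(BJ)/def2-SVP, in e at the reactant end of the path, the transition state, the product end: C8 0.01, -0.01, 0.05; N2 0.34, 0.21, -0.01; O6 -0.31, -0.34, -0.26; C3 -0.32, -0.26, -0.17; C9 0.01, 0.04, 0.16.

N2 is the nitrogen drawn with the formal positive charge, between the carbon C8 and the oxide oxygen O6, and on the way to the transition state N2 has become more negative by 0.13 e: the largest such shift among the labelled atoms. For the alkene with its dimethylamino and cyano groups counted whole, partner B as a whole bears a net charge of +0.22 e at the transition state: it has given up that much negative charge to the other partner. Reactant end of the path, transition state, product end: in that order, the sum of the Wiberg orders of the changing bonds that end at one atom: N2 (C8-N2 and N2-O6): 3.71, 3.40, 2.85, the transition state's neither the lowest nor the highest of the three by as much as 0.10.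

For the closure of the ring through C8-C3 and O6-C9 the calculation finds a barrier of 10.5 kcal/mol in electronic energy above the separated molecules at ωB97M-V/def2-TZVP//B3LYP-D3(BJ)/def2-SVP in the gas phase.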